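`COC(=O)[C:1]#[N+:8][S-:2].COC[C:6]1=[CH:4]CCC1`

On the left of the step the ester group sits directly on C1 of `COC(=O)[C:1]#[N+:8][S-:2]`. C1 is joined by a triple bond to N8, which bears the formal plus charge, and N8 carries S2, which bears the formal minus charge.

The partner is `COC[C:6]1=[CH:4]CCC1`. Its skeleton is a five-membered carbon ring with one double bond. That double bond is C4-C6. C6 bears the methoxymethyl group, with a methylene group between C6 and the ether oxygen, while C4 bears a hydrogen. Three methylene groups link C4 back to C6.

The right side of the arrow shows `COC[C@@:6]12CCC[C@@H:4]1[C:1](C(=O)OC)=[N:8][S:2]2`. There C1 still carries the ester group, N8 stays bound to S2, and neither N8 nor S2 bears a formal charge. Two bonds form, C1-C4 and S2-C6. The new bond from C1 goes to the ring carbon that bears hydrogen, and the new bond from S2 goes to the ring carbon that bears the methoxymethyl group. C4-C6 drops to a single bond, and C1-N8 is drawn triple on the left and double on the right. The drawn molecule on the right holds a new five-membered ring with sulfur and nitrogen as neighbours, fused to the carbon ring.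

As drawn, from left to right, this step is a 1,3-dipolar cycloaddition of a nitrile sulfide to an alkene.

Now the calculation comes in. What follows is electronic energy at B3LYP-D3(BJ)/def2-SVP in the gas phase wherever nothing else is named, with each barrier counted from the complex of the two partners. The bond orders are of Wiberg's kind, in the IAO basis and the charges are IAO charges.

Where along the path does the transition state lie? The transition state lies at 26% of the stretch of the path in which the bonds change. Judged by how far the bond changes have come, the transition state is early. The path has a single stage.

How high is the barrier at that saddle point? The climb comes out as a barrier in electronic energy above the complex of the two partners at B3LYP-D3(BJ)/def2-SVP in the gas phase that comes to 8.1 kcal/mol. Beside it stands a barrier in electronic energy above the complex of the two partners at ωB97M-V/def2-TZVP//B3LYP-D3(BJ)/def2-SVP in the gas phase that comes to 11.2 kcal/mol.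

Beyond the saddle point, where do C1-C4 and S2-C6 stand? 49% into the stretch of the path in which the bonds change, the electronic energy at B3LYP-D3(BJ)/def2-SVP in the gas phase stands at 0.9 kcal/mol above the complex of the two partners; C1-C4 is 1.89 Å long (bond order 0.66), S2-C6 is 2.74 Å long (0.45).

And where do C1-C4 and S2-C6 stand further on, with C1, N8, S2, C6 and C4 linked in one ring? 100% into that stretch the energy stands at -34.0 kcal/mol; C1-C4 is 1.53 Å long (bond order 0.97), S2-C6 is 2.12 Å long (0.84).

The point at 100% of that stretch is not the path's end: its energy stands 8.2 kcal/mol above the minimum at the product end of the path. The step as a whole has a -42.2 kcal/mol reaction energy in electronic energy between the minima at the two ends of the path at B3LYP-D3(BJ)/def2-SVP in the gas phase. B3LYP-D3(BJ)/def2-SVP puts this step's reaction energy too high: on the same geometries ωB97M-V/def2-TZVP gives -52.5 kcal/mol.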